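`CC[C:1](C)=[N+:4]=[N-:6].C[C:5]#[CH:9]>>CC[C@@:1]1(C)[N:4]=[N:6][C:5](C)=[CH:9]1`

`CC[C:1](C)=[N+:4]=[N-:6].CS[C:5]#[CH:9]>>CC[C@:1]1(C)[N:4]=[N:6][C:5](SC)=[CH:9]1`

One class holds both reactions shown: taken from left to right as drawn, either one is a 1,3-dipolar cycloaddition of a diazo compound to an alkyne.

Both reactions start from the same diazo compound: C1 carries an ethyl and a methyl group and is double-bonded to N4, which is double-bonded to the end nitrogen N6, with a plus charge on N4 and a minus charge on N6. Its partner on the left-hand side of each reaction is a terminal alkyne, with C5 triple-bonded to C9 and a hydrogen on C9. In the methyl member C5 carries a methyl group; in the methylthio member it carries a methylthio group, bonded through sulfur. The right-hand side of each reaction is one molecule with a ring of five atoms: C1, N4, N6, C5 and C9. Two bonds are new there, C1-C9 and N6-C5. No bond is gone outright, but C1-N4 drops to a single bond, C9-C5 is now a double bond, and the two formal charges have disappeared. The one group changed from member to member is the one on C5, and on both sides of the reaction it stands directly on an atom whose bonds change.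

Which member has the lower, that is the more negative, reaction energy is said only for differences above 1.0 kcal/mol; what is compared throughout is the electronic reaction energy at B3LYP-D3(BJ)/def2-SVP; either member's reaction energy is a difference between the separate, relaxed molecules of the two sides: right-hand side less left-hand side; the structures of reactants and products were optimised once, in the gas phase, and both media use them. In the gas phase the methyl member shows a reaction energy of -56.3 kcal/mol, the methylthio member one of -57.9 kcal/mol, so that the methylthio member lies 1.6 kcal/mol lower. The methyl member's reaction energy in a conductor-like polarizable continuum model of acetonitrile amounts to -56.5 kcal/mol, the methylthio member's to -57.3 kcal/mol; neither is named as the lower, since 0.8 kcal/mol is too close to call. The difference, the methylthio member's reaction energy less the methyl member's, is what a formal exchange would cost or give: the methylthio member's reaction forwards together with the methyl member's backwards. The step from the gas phase to the conductor-like model of acetonitrile changes the reaction energy of the methyl member by -0.2 kcal/mol and that of the methylthio member by +0.6 kcal/mol; the difference reads -1.6 kcal/mol in the gas phase and -0.8 kcal/mol in the conductor-like model of acetonitrile and so changes by 0.8 kcal/mol. The count for this class covers 329 pairs built from 315 reactions: 0.6 kcal/mol is the median size of a difference's change, 1.0 kcal/mol that of a reaction energy's shift; in eight pairs out of ten the change is 1.6 kcal/mol or less; a lower member can be named in the gas phase in 261 pairs: in the conductor-like model of acetonitrile the same member is lower in 227, the other in none, and the call is too close in 34; this pair was itself counted. If the pair is a new one of this class, estimate the difference in the conductor-like model of acetonitrile by the one in the gas phase; eight times out of ten the two lie within 1.6 kcal/mol; the lower member stays the lower in 227 of 261 pairs that can be ranked; one reaction energy alone shifts by 1.0 kcal/mol in the median, more than the 0.6 kcal/mol of a difference but short of double; the accuracy of the continuum model is not what these counts test. The rule, applied to this pair, misses by 0.8 kcal/mol, within the 1.6 kcal/mol allowed; and a ranking is possible in the gas phase (the methylthio member lower) but not in the conductor-like model of acetonitrile.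

How often such an estimate holds was counted on some computed cases of the class; for further cases it may hold less often.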